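Which groups sit on the reacting atoms? You read them off the left side of `O=C[C:10](/[CH:8]=[CH:2]\[CH:3]=[CH2:5])=[C:7]=[O:6]>>O=C[C:10]1=[CH:8][CH:2]=[CH:3][CH2:5][C:7]1=[O:6]`. C10 carries a formyl group and is doubly bonded to C7, and C7 is doubly bonded to O6: there is your ketene unit. C10 also carries a four-carbon chain, C8, C2, C3 and C5, with double bonds between C8 and C2 and between C3 and C5, and C5 is a methylene end.

What has to change? Look at the right side. C7-C5 forms, and the product is drawn with a six-membered ring. C10-C8 and C2-C3 each rise to a double bond. C7-C10, C8-C2 and C3-C5 each drop to a single bond. The step drawn here, read from left to right, is a six-electron ring closure of a dienylketene to a cyclohexa-2,4-dienone.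

The saddle point and the minima on both sides were optimised at B3LYP-D3(BJ)/def2-SVP in the gas phase, and each further level you meet today is a single point on those structures. So two questions stand open. How high is the barrier at the level of the geometry? And how far does that number differ from one level to the next?

The level is B3LYP-D3(BJ)/def2-SVP in the gas phase and the energies are given in electronic energy, unless something else is named; a barrier is counted from the reactant at its lowest located minimum. For the climb, the calculation arrives at an 8.8 kcal/mol barrier in electronic energy above the reactant at its lowest located minimum at B3LYP-D3(BJ)/def2-SVP in the gas phase. Across the whole step you have a reaction energy in electronic energy between the separate, relaxed molecules of the two sides at B3LYP-D3(BJ)/def2-SVP in the gas phase that comes to -23.9 kcal/mol.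

Now take the level that differs from the geometry's own in its basis set alone. What does it give? You get a 10.1 kcal/mol barrier in electronic energy above the reactant at its lowest located minimum at B3LYP-D3(BJ)/def2-TZVP//B3LYP-D3(BJ)/def2-SVP in the gas phase. Beside that stands a reaction energy in electronic energy between the separate, relaxed molecules of the two sides at B3LYP-D3(BJ)/def2-TZVP//B3LYP-D3(BJ)/def2-SVP in the gas phase that comes to -20.4 kcal/mol. Against the starting level, in electronic energy in the gas phase, the change from B3LYP-D3(BJ)/def2-SVP to B3LYP-D3(BJ)/def2-TZVP//B3LYP-D3(BJ)/def2-SVP raises the barrier, counted from the reactant at its lowest located minimum, by 1.3 kcal/mol.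

One further level is built on the same parent functional, with another basis set. Here the saddle point lies at a 9.7 kcal/mol barrier in electronic energy above the reactant at its lowest located minimum at B3LYP/6-31G(d)//B3LYP-D3(BJ)/def2-SVP in the gas phase. For the two sides you find a reaction energy in electronic energy between the separate, relaxed molecules of the two sides at B3LYP/6-31G(d)//B3LYP-D3(BJ)/def2-SVP in the gas phase that comes to -23.8 kcal/mol. As for the shift, in electronic energy in the gas phase, the change from B3LYP-D3(BJ)/def2-SVP to B3LYP/6-31G(d)//B3LYP-D3(BJ)/def2-SVP moves the barrier, counted from the reactant at its lowest located minimum, by 0.9 kcal/mol, which counts as about the same.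

Two levels remain, each with a functional of its own and a basis set of its own. What do they say? The next one has an 11.2 kcal/mol barrier in electronic energy above the reactant at its lowest located minimum at M06-2X/6-311+G(d,p)//B3LYP-D3(BJ)/def2-SVP in the gas phase. With it comes a reaction energy in electronic energy between the separate, relaxed molecules of the two sides at M06-2X/6-311+G(d,p)//B3LYP-D3(BJ)/def2-SVP in the gas phase that comes to -24.0 kcal/mol. Its shift is plain too: in electronic energy in the gas phase, the change from B3LYP-D3(BJ)/def2-SVP to M06-2X/6-311+G(d,p)//B3LYP-D3(BJ)/def2-SVP raises the barrier, counted from the reactant at its lowest located minimum, by 2.4 kcal/mol.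

The remaining level has a 12.1 kcal/mol barrier in electronic energy above the reactant at its lowest located minimum at ωB97X-D/def2-TZVP//B3LYP-D3(BJ)/def2-SVP in the gas phase. Next to it you can write a reaction energy in electronic energy between the separate, relaxed molecules of the two sides at ωB97X-D/def2-TZVP//B3LYP-D3(BJ)/def2-SVP in the gas phase that comes to -24.1 kcal/mol. And for this saddle point, in electronic energy in the gas phase, the change from B3LYP-D3(BJ)/def2-SVP to ωB97X-D/def2-TZVP//B3LYP-D3(BJ)/def2-SVP raises the barrier, counted from the reactant at its lowest located minimum, by 3.3 kcal/mol.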